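`N#C/[C:3](=[CH:8]/[CH:9]=[CH2:4])[CH:7]=[CH2:6]>>N#C[C:3]1=[CH:7][CH2:6][CH2:4][CH:9]=[CH:8]1`

`FC(F)(F)/[C:3](=[CH:8]/[CH:9]=[CH2:4])[CH:7]=[CH2:6]>>FC(F)(F)[C:3]1=[CH:7][CH2:6][CH2:4][CH:9]=[CH:8]1`

The pair shown is made of two reactions of a single class: from left to right as drawn, a 6 pi electrocyclic ring closure each time.

The cyano member and the trifluoromethyl member share the same carbon framework. The left-hand side of each is an open carbon chain of six atoms, and the right-hand side of each is a ring of six carbons. Along the chain the atoms run C6, C7, C3, C8, C9, C4, with a methylene end at C6 and another at C4. The right-hand side has one bond that the left-hand side lacks: C4-C6 forms and closes the ring. C7-C6, C8-C3 and C4-C9 are drawn double on the left-hand side, and each drops to a single bond on the right-hand side. C3-C7 and C9-C8 are drawn single on the left-hand side, and each rises to a double bond on the right-hand side. The group changed from one member to the other is the one on C3: a cyano group in the cyano member, a trifluoromethyl group in the trifluoromethyl member. On both sides of both reactions it stands directly on C3, an atom whose bonds change. It is not on either atom of the new bond: C7 lies between C3 and C6, and C8 and C9 lie between C3 and C4.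

Right-hand side less left-hand side, taken between the reactant and the product, each at its lowest located minimum: that is either member's reaction energy; a difference of 1.0 kcal/mol or less is too close to call; above that, the lower reaction energy is the more negative or less positive one; gas phase and electronic energy are common to the four reaction energies; at neither level is a structure relaxed again: reactants and products stand as optimised at B3LYP-D3(BJ)/def2-SVP.

The cyano member's reaction energy at M06-2X/def2-TZVP amounts to -18.2 kcal/mol, the trifluoromethyl member's to -20.2 kcal/mol; the trifluoromethyl member's reaction energy is the lower of the two, by 2.0 kcal/mol.

At ωB97M-V/def2-TZVP, -20.0 kcal/mol is computed as the reaction energy of the cyano member, -22.2 kcal/mol as that of the trifluoromethyl member; the two differ by 2.2 kcal/mol, with the trifluoromethyl member the lower.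

The difference, the trifluoromethyl member's reaction energy less the cyano member's, is itself a reaction energy: that of a formal exchange, the trifluoromethyl member's reaction run forwards and the cyano member's run backwards.

Putting ωB97M-V/def2-TZVP in place of M06-2X/def2-TZVP shifts the cyano member's reaction energy by -1.8 kcal/mol and the trifluoromethyl member's by -2.0 kcal/mol; with its sign, the difference is -2.0 kcal/mol before and -2.2 kcal/mol after the change, 0.2 kcal/mol apart.

For 108 pairs from 88 reactions of the class, the median sizes are 1.6 kcal/mol for the shift of a reaction energy and 0.3 kcal/mol for the change of a difference; in eight pairs out of ten the change stays at 0.5 kcal/mol or less; 57 pairs can be ranked at M06-2X/def2-TZVP, and at ωB97M-V/def2-TZVP the ranking is unchanged in 46, reversed in none and lost, as too close, in 11; this pair is part of that count.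

On a further pair from this class, carry the difference at M06-2X/def2-TZVP over unchanged; eight times out of ten the difference at ωB97M-V/def2-TZVP lies within 0.5 kcal/mol of that; in 46 of the 57 ranked pairs the lower member stays the same; the 0.3 kcal/mol of a difference compares with 1.6 kcal/mol for a reaction energy on its own: at least double; whether either level is right in itself, these counts do not say.

In this pair the difference changes by 0.2 kcal/mol, within the rule's 0.5 kcal/mol; and the trifluoromethyl member keeps the lower reaction energy from M06-2X/def2-TZVP to ωB97M-V/def2-TZVP.

How often such an estimate holds was counted on some computed cases of the class; for further cases it may hold less often.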